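In `C[C:9](C)=[C:1]=O.COC[C:8]#[C:7]C>>COC[C:8]1=[C:7](C)[C:1](=O)[C:9]1(C)C`, the bonds to be made are C9-C8 and C1-C7, and the bonds that give up order are C9-C1 and C7-C8; no bond breaks outright.

The step drawn here, read from left to right, is a [2+2] cycloaddition of a ketene with an alkyne to a cyclobutenone.

What is the ketene here? It is `C[C:9](C)=[C:1]=O`, a chain of three atoms, C9, C1 and an oxygen, joined by two double bonds. C9 bears two methyl groups and no hydrogen. C1 bears no substituent at all: its two double bonds, to C9 and to the oxygen, are all it has.

What is the alkyne? It is `COC[C:8]#[C:7]C`, with a triple bond between C7 and C8 and a substituent at each end. C7 bears a methyl group. C8 bears a methoxymethyl group, a methylene joined through an ether oxygen to a methyl group. Neither alkyne carbon bears hydrogen.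

Which end of the alkyne meets which carbon of the ketene? As drawn, C9, the carbon with the two methyl groups, meets C8, the end with the methoxymethyl group. C1, the carbon with the oxygen, meets C7, the end with the methyl group.

What is new in the product? It is `COC[C:8]1=[C:7](C)[C:1](=O)[C:9]1(C)C`, and its new feature is a four-membered ring of C1, C7, C8 and C9. C9-C1 drops to a single bond. The triple bond C7-C8 becomes the ring's one double bond. C1 is now a ring ketone carbon, and C9 is a ring carbon with four bonds to carbon and no hydrogen.

Geometries from B3LYP-D3(BJ)/def2-SVP; on them electronic energies in the gas phase, barriers from the separated molecules.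

From B3LYP/def2-SVP to B3LYP-D3(BJ)/def2-SVP this step's barrier goes from 25.2 kcal/mol to 16.5 kcal/mol: by -8.7 kcal/mol.

For that change the class's median is -6.5 kcal/mol over 51 steps computed alike; eight of ten lie between -8.1 kcal/mol and -4.7 kcal/mol; this step lies under the lower end of that span.

In eight of ten or more of these steps the class's median, added to the barrier at B3LYP/def2-SVP, gave the barrier at B3LYP-D3(BJ)/def2-SVP to within 1.8 kcal/mol: on a next step of the class computed alike allow for that much.

For this step the sum is 18.7 kcal/mol and the barrier at B3LYP-D3(BJ)/def2-SVP 16.5 kcal/mol: 2.2 kcal/mol apart, outside the allowance; with nothing added the two barriers lie 8.7 kcal/mol apart; this step is itself among the 51 steps counted.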